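I start at the reactant end. Two separate molecules, every bond as drawn. The step is `Clc1ccc([C:5]#[N+:9][S-:4])cc1.C[C:1]#[C:2]C=O>>C[c:1]1[s:4][n:9][c:5](-c2ccc(Cl)cc2)[c:2]1C=O`. The step drawn here, read from left to right, is a 1,3-dipolar cycloaddition of a nitrile sulfide to an alkyne.

Now the left side, atom by atom. The first molecule has a benzene ring that carries a chlorine. C5 is attached to that ring. C5 is joined to N9 by a triple bond. N9 carries the formal plus charge. S4 is attached to N9 and carries the formal minus charge. So I have a chain of three atoms: C5, N9, S4. The second molecule is small. C1 carries a methyl group. C2 carries the aldehyde group. C1 and C2 share a triple bond.

Now the right side. I walk around the new ring: S4, N9, C5, C2, C1. The drawn product has a five-membered ring. N9 is still bonded to both C5 and S4. The methyl group is still on C1. The aldehyde group is still on C2. The chlorine is still on its benzene ring, and that ring is still on C5.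

So I write down the pairing. C5 meets C2, and S4 meets C1. Two new bonds: C5-C2 and S4-C1. C5-N9 and C2-C1 are drawn triple on the left, and both are ring bonds on the right.

I fix my terms now. What follows is electronic energy at B3LYP-D3(BJ)/def2-SVP in the gas phase wherever nothing else is named, with each barrier counted from the complex of the two partners. The charges are IAO charges and the bond orders are of Wiberg's kind, in the IAO basis.

Where does the transition state lie? In the calculation, the transition state lies at 32% of the stretch of the path in which the bonds change. How high does it stand? The climb comes out as a barrier of 15.1 kcal/mol in electronic energy above the complex of the two partners at B3LYP-D3(BJ)/def2-SVP in the gas phase. Beside it stands a barrier of 15.4 kcal/mol in electronic energy above the complex of the two partners at ωB97M-V/def2-TZVP//B3LYP-D3(BJ)/def2-SVP in the gas phase. How far have the bond changes come there? Judged by how far the bond changes have come, the transition state is early.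

I go on along the path. I keep my eyes on C5-C2 and S4-C1. The calculation finds that at 50% of the stretch of the path in which the bonds change the electronic energy at B3LYP-D3(BJ)/def2-SVP in the gas phase is 9.5 kcal/mol above the complex of the two partners, with C5-C2 at 2.18 Å (bond order 0.45), S4-C1 at 2.30 Å (0.57).

Do the two new bonds change together or one after the other? By the calculation, C5-C2 is half changed at 58% of the stretch of the path in which the bonds change, and S4-C1 is half changed at 53% of that stretch. In how many stages does the change run? Along the path the bonds change in one stage.

Back to the same pair of atoms, C5 with C2 and S4 with C1. Then, on the computed path, at 97% of the stretch of the path in which the bonds change the electronic energy at B3LYP-D3(BJ)/def2-SVP in the gas phase is 49.0 kcal/mol below the complex of the two partners, with C5-C2 at 1.52 Å (bond order 1.13), S4-C1 at 1.84 Å (1.12). The point at 97% of that stretch is not the path's end: its energy stands 18.3 kcal/mol above the minimum at the product end of the path. The calculation gives a reaction energy of -67.3 kcal/mol in electronic energy between the minima at the two ends of the path at B3LYP-D3(BJ)/def2-SVP in the gas phase. B3LYP-D3(BJ)/def2-SVP puts this step's reaction energy too high: on the same geometries ωB97M-V/def2-TZVP gives -77.2 kcal/mol.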